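Picture the forecaster's first thought: the forecaster pictured the ethyl carbon shared between the nitrogen it would leave and the oxygen it would join, inside a tight cyclic arrangement. Let me put the structures beside that thought, so you can read them yourself. The reactants are `C[C:9](N)=[O:3]` and `C[CH2:8][N:1]=O`, and the product is the one molecule `C[C:9](N)([O:3][CH2:8]C)[N:1]=O`. Which bonds change? N1-C9 forms. C8-O3 forms. C8-N1 breaks. The four reacting atoms make a ring of four at the transition state.

How did the reasoning go on? The forecaster reasoned that an alkyl transfer through such a small ring would be costly. It reasoned that the migrating carbon would have to keep both partners at once. The forecaster argued that the carbonyl double bond and the amide's conjugation would have to be given up before the new bonds paid anything back. The forecaster judged the nitroso nitrogen a weak nucleophile toward an amide carbonyl, and it thought the amino group on the carbonyl carbon would make attack there costlier. From all this the forecaster expected a high barrier. On geometry, the forecaster expected the new bond from the ethyl carbon to oxygen to be long at the saddle point, and it expected the new bond from nitrogen to the carbonyl carbon to be somewhat shorter. The forecaster thought the cyclic four-centre shape would keep both forming bonds at intermediate length, so it guessed a central transition state.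

Now the calculation, geometry first. What does the saddle point look like? The calculation gives N1-C9 at 1.74 Å and C8-O3 at 2.08 Å and C8-N1 at 2.24 Å at the transition state. Before we ask how far each bond has changed, one convention: bond orders are Wiberg bond orders in the IAO basis and charges are IAO charges, at B3LYP-D3(BJ)/def2-SVP on the data set's geometries. On the three forming and breaking bonds: N1-C9 stands at 65% of its change in bond order at the transition state, C8-O3 stands at 41% of its change in bond order, and C8-N1 stands at 67% of its change in bond order. For the pair of forming bonds, the bond order of N1-C9 at the transition state, 0.58, is larger than that of C8-O3, 0.39. And the carbonyl bond itself? There the calculation gives a C9-O3 bond order of 1.18 at the transition state. For the ring as a whole, on average the three forming and breaking bonds stand at 58% of their change in bond order.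

How high does all this stand? A word on conventions before any energy: barriers are counted from the separate reactants, each as the data set optimised it on its own; unless something else is named they are given in electronic energy, in the gas phase, at B3LYP-D3/TZVP. Bond orders and charges are ours, at B3LYP-D3(BJ)/def2-SVP on the geometries of the RGD1 data set; the energies are that set's own, at B3LYP-D3/TZVP; the set assigned the saddle point to this reaction with a trained classifier, and it reports no path followed from it at a DFT level. The calculation gives a barrier of 61.8 kcal/mol in electronic energy at B3LYP-D3/TZVP in the gas phase (above the separate reactants, each as the data set optimised it on its own). For the two sides of the step it gives a reaction energy of 14.1 kcal/mol in electronic energy at B3LYP-D3/TZVP in the gas phase (between the molecules of the two sides, each as the data set optimised it on its own). For the way back it gives a reverse barrier in electronic energy at B3LYP-D3/TZVP in the gas phase (above the product as the data set optimised it on its own) that comes to 47.7 kcal/mol.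

Now take the verdicts with me, item by item. On the bond from nitrogen to the carbonyl carbon: the blind forecast of 1.90 Å for N1-C9 at the transition state came out 0.16 Å too long. On the bond from the ethyl carbon to oxygen: the forecast of 2.05 Å for C8-O3 came out 0.03 Å too short, which counts as a hit. On the look of the saddle point: the blind forecast that the transition state would be central holds: this is a central transition state. On the height: the blind forecast of 52.0 kcal/mol for the barrier in electronic energy at B3LYP-D3/TZVP in the gas phase (above the separate reactants, each as the data set optimised it on its own) came out 9.8 kcal/mol too low.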